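`C/[C:1](c1ccc(C#N)cc1)=[S+:4]\[O-:2].FC(F)(F)[C:5]#[CH:9]>>C[C@:1]1(c2ccc(C#N)cc2)[S:4][O:2][CH:9]=[C:5]1C(F)(F)F`

`C/[C:1](C1OCCO1)=[S+:4]\[O-:2].FC(F)(F)[C:5]#[CH:9]>>C[C@@:1]1(C2OCCO2)[S:4][O:2][CH:9]=[C:5]1C(F)(F)F`

As drawn, from left to right, either reaction is a 1,3-dipolar cycloaddition of a sulfine (a thiocarbonyl oxide) to an alkyne.

One group separates the two structures: the 4-cyanophenyl member carries a 4-cyanophenyl group on C1, and the 1,3-dioxolan-2-yl member carries a 1,3-dioxolan-2-yl group at that position. Each sulfine has C1 doubly bonded to S4, a methyl group on C1, and O2 on S4, with a formal positive charge on S4 and a formal negative charge on O2. The alkyne is the same molecule in both reactions: a terminal alkyne with a trifluoromethyl group on C5 and a hydrogen on C9.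

Two bonds form in each reaction: C1-C5 joins the sulfine carbon to the substituted alkyne carbon, and O2-C9 joins the oxygen to the terminal alkyne carbon. C1-S4 drops to a single bond and C5-C9 drops to a double bond. No bond is drawn as breaking outright.

The changed group sits directly on C1, an atom that takes on a new bond. In the 4-cyanophenyl member, a benzene ring is attached to C1 through one ring carbon, with the cyano group para to that attachment. In the 1,3-dioxolan-2-yl member, the attachment runs through the carbon between the two oxygens of a saturated five-membered ring.

Each product is a neutral five-membered ring made up of C1, S4, O2, C9 and C5, with its double bond at C5-C9. C1 now bears the methyl group and the changed group.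

The kind of energy and the level stay the same throughout: electronic energy, at B3LYP-D3(BJ)/def2-SVP; for either member a barrier is the height above the separated molecules; two barriers that lie 1.0 kcal/mol or less apart count as too close to call; each structure is the one optimised in the gas phase, and the solvent model is laid on it by a single point.

The barriers in the gas phase are 7.1 kcal/mol for the 4-cyanophenyl member and 8.7 kcal/mol for the 1,3-dioxolan-2-yl member: the two lie 1.6 kcal/mol apart, and the 4-cyanophenyl member has the lower barrier.

For the 4-cyanophenyl member the barrier in a conductor-like polarizable continuum model of toluene is 8.9 kcal/mol, for the 1,3-dioxolan-2-yl member it is 10.6 kcal/mol; the 4-cyanophenyl member's is the lower by 1.7 kcal/mol.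

From the gas phase to the conductor-like model of toluene the 4-cyanophenyl member's barrier moves by +1.8 kcal/mol and the 1,3-dioxolan-2-yl member's by +1.9 kcal/mol: the gap (the 1,3-dioxolan-2-yl member's barrier less the 4-cyanophenyl member's) goes from +1.6 kcal/mol to +1.7 kcal/mol and so moves by 0.1 kcal/mol.

Over 562 counted pairs, made of 457 reactions of this class, a gap moves by 0.2 kcal/mol in the median where a barrier moves by 1.6 kcal/mol (sizes alone), and by 0.5 kcal/mol or less in eight pairs of ten; 276 of the pairs have a gap that is called in the gas phase: in the conductor-like model of toluene the order is kept in 243 of these, turned round in none and too close to call in 33; this pair is one of those counted.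

If a further pair of this class is in question, what the gap is in the gas phase serves as the estimate in the conductor-like model of toluene, and 0.5 kcal/mol is what eight of ten keep within; a barrier by itself moves by 1.6 kcal/mol in the median, at least twice as far as a gap (0.2 kcal/mol); these numbers leave aside how near the continuum model comes to the truth.

Here the gap moves by 0.1 kcal/mol and so lies within the 0.5 kcal/mol that eight of ten keep; the 4-cyanophenyl member has the lower barrier in the gas phase and in the conductor-like model of toluene alike: the order holds.

How often such an estimate holds was counted on some computed cases of the class; for further cases it may hold less often.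

Oxidised sulfur needs a larger basis than def2-SVP. Outside that comparison, on the same geometries, the more reliable ωB97M-V/def2-TZVP gives gas-phase barriers of 17.6 kcal/mol for the 4-cyanophenyl member and 19.8 kcal/mol for the 1,3-dioxolan-2-yl member.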